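What could the forecaster see, and what not? It saw the structures and the bonds that change, and it saw no number of the calculation. The step it faced is `Fc1c(F)c(F)c(/[CH:3]=[CH:1]/[CH2:6][O:5][C:2](C(Cl)(Cl)Cl)=[NH:9])c(F)c1F>>Fc1c(F)c(F)c([C@H:3]([NH:9][C:2](C(Cl)(Cl)Cl)=[O:5])[CH:1]=[CH2:6])c(F)c1F`. As drawn, from left to right, this step is a [3,3]-sigmatropic rearrangement of an allylic imidate to an amide (the Overman type).

Read the left side atom by atom. C2 carries the trichloromethyl group, with a double bond to N9 and a single bond to O5. O5 is joined to C6, C6 to C1, and C1 has a double bond to C3, which bears the pentafluorophenyl ring. On the right side N9-C3 forms and O5-C6 breaks; C2-O5 rises to a double bond and N9-C2 drops to a single bond; C6-C1 rises to a double bond and C1-C3 drops to a single bond. None of this tells how high the barrier stands, how long the two bonds are at the saddle point, or how far each has come there.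

The forecaster reasoned that the change from imidate to amide should release a good deal of energy, so the transition state should lie somewhat before the midpoint. The forecaster expected the barrier of an aliphatic shift of this type, raised a little by the electron-poor ring. It reasoned that the ring on C3 should do this by drawing density from the alkene that must engage the nitrogen. The forecaster pictured a somewhat dissociative but still concerted geometry. The forecaster expected O5-C6 to be stretched at the transition state and N9-C3 to be still long. The forecaster concluded that the transition state would be early.

Is there a genuine saddle point to examine? The optimised structure has a single imaginary frequency of 359i cm-1. Its reacting atoms form a ring of six atoms in a chair: they lie roughly as in the chair form of cyclohexane, not as in its boat form.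

How far has the breaking bond stretched? O5-C6 starts from an O5-C6 distance of 1.44 Å at the reactant end of the path. The saddle point has an O5-C6 distance of 2.07 Å at the transition state. The forecast of 2.00 Å for O5-C6 was 0.07 Å too short, which counts as a hit.

And the forming bond? The amide carries an N9-C3 distance of 1.47 Å at the product end of the path. The saddle point has an N9-C3 distance of 2.23 Å at the transition state. The forecast of 2.20 Å for N9-C3 was 0.03 Å too short, which counts as a hit.

What does the climb cost, and what does the step release? Barriers are counted from the minimum at the reactant end of the path; unless something else is named they are given in enthalpy, in the gas phase, at ωB97X-D/def2-SVP//B3LYP-D3(BJ)/def2-SVP. The step as a whole comes with a reaction energy in enthalpy between the minima at the two ends of the path at ωB97X-D/def2-SVP//B3LYP-D3(BJ)/def2-SVP in the gas phase that comes to -15.0 kcal/mol.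

Does the surrounding medium change the height? Going from the gas phase to a conductor-like polarizable continuum model of acetonitrile at B3LYP-D3(BJ)/def2-SVP, in electronic energy, lowers the barrier, counted from the reactant at its lowest located minimum, by 2.3 kcal/mol. Going from the gas phase to a conductor-like polarizable continuum model of toluene at B3LYP-D3(BJ)/def2-SVP, in electronic energy, lowers the barrier, counted from the reactant at its lowest located minimum, by 1.2 kcal/mol.

Does the height hang on the choice of method? On the geometries optimised at B3LYP-D3(BJ)/def2-SVP, the saddle point's and those of the minima on both sides, the barrier in enthalpy above the minimum at the reactant end of the path in the gas phase comes to 28.0 kcal/mol at B3LYP-D3(BJ)/def2-SVP, 36.5 kcal/mol at M06-2X/6-311+G(d,p), 37.6 kcal/mol at M06-2X/6-31G(d), 34.1 kcal/mol at ωB97X-D/6-311+G(d,p) and 35.8 kcal/mol at ωB97X-D/def2-SVP. The blind forecast of 29.0 kcal/mol for the barrier in enthalpy above the minimum at the reactant end of the path at ωB97X-D/def2-SVP//B3LYP-D3(BJ)/def2-SVP in the gas phase was 6.8 kcal/mol too low.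

What remains is how far each bond has come at the saddle point. Bond orders are Wiberg bond orders in the IAO basis and charges are IAO charges, at B3LYP-D3(BJ)/def2-SVP. The saddle point carries an N9-C3 bond order of 0.28 at the transition state and an O5-C6 bond order of 0.31. Around the ring, the calculation has a C2-O5 bond order of 1.44 and an N9-C2 bond order of 1.53. The two carbon-carbon bonds of the ring come to a C6-C1 bond order of 1.48 and a C1-C3 bond order of 1.42.

Where does the charge sit? The oxygen O5 has -0.33 e on O5 at the reactant end of the path and -0.43 e on O5 at the transition state. The carbon C3 has -0.13 e on C3 at the reactant end of the path and -0.02 e on C3 at the transition state.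

How do the bond orders read as progress? N9-C3 stands at 30% of its change in bond order, and O5-C6 stands at 66% of its change in bond order. On average the two forming and breaking bonds stand at 48% of their change in bond order. O5-C6 makes up 57% of the stretching of the two forming and breaking bonds in the imaginary mode. As for the sequence, along the path O5-C6 changes before N9-C3. At the transition state, O5-C6 is further along than N9-C3. Along the path the bonds change in one stage. The blind forecast that the transition state would be early does not hold: the transition state is central.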